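The forecaster in this case had the structures, the bonds that change, the level and the medium before it. It had no number from the calculation: no energy, no distance, no charge. The reaction in front of it is `c1ccc([C:1]#[N+:7][S-:2])cc1.Fc1cc(F)cc([C:6]#[CH:9])c1>>Fc1cc(F)cc(-[c:6]2[s:2][n:7][c:1](-c3ccccc3)[cH:9]2)c1`. The step drawn here, read from left to right, is a 1,3-dipolar cycloaddition of a nitrile sulfide to an alkyne. Partner A is `[S-:2][N+:7]#[C:1]c1ccccc1`, which bears C1, S2 and N7, and partner B is `[CH:9]#[C:6]c1cc(F)cc(F)c1`, which bears C6 and C9. In partner A, C1 is joined by a triple bond to N7, which carries the formal positive charge, while S2 carries the formal negative charge, and C1 bears a phenyl group. In partner B, C6 and C9 are the two carbons of the triple bond; C9 bears a hydrogen, and C6 bears a phenyl ring with two fluorines. Two bonds form in the step drawn, C1-C9 and S2-C6. The product holds a five-membered ring with sulfur and nitrogen side by side.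

From these structures the forecaster reasoned that nitrile sulfides were reactive dipoles and that the barrier should be low. It reasoned that the phenyl group on C1 would stabilize the dipole and raise the barrier a little. It thought that the two fluorines would pull electron density from the triple bond and lower the barrier. The forecaster expected a strongly exothermic step because a heterocycle would be created from a triple bond and a high-energy dipole. It concluded that the step should reach its transition state early, with long forming bonds. The forecaster pictured the carbon-carbon bond as the shorter of the two forming bonds at that point. It reasoned that sulfur was a large atom and that its bond to carbon would be long even in the product.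

The geometry of the saddle point is the place to begin. The optimised structure shows C1-C9 measuring 2.23 Å at the transition state. The forecast of 2.25 Å for C1-C9 turned out 0.02 Å too long, which counts as a hit. On the sulfur side the same structure has S2-C6 measuring 2.88 Å. The forecast of 2.45 Å for S2-C6 turned out 0.43 Å too short. For comparison, the ring in the product has C1-C9 measuring 1.44 Å at the product end of the path and S2-C6 measuring 1.74 Å.

The next question concerns the bonding at the saddle point. By bond order is meant the Wiberg bond order in the IAO basis, by charge the IAO charge, at B3LYP-D3(BJ)/def2-SVP. Between the two partners the calculation finds a C1-C9 bond order of 0.26 at the transition state and an S2-C6 bond order of 0.17. Within the partners themselves the same structure keeps a C1-N7 bond order of 2.14 and a C9-C6 bond order of 2.57. C1-C9 has made 21% of its change in bond order, and S2-C6 has made 15% of its change in bond order. On average the two forming bonds stand at 18% of their change in bond order. On the look of the transition state, the blind forecast that the transition state would be early holds: this is an early transition state. Along the path the bonds change in one stage.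

Charge flow between the partners comes next. Partner A has given up 0.06 e of charge at the transition state, and partner B has taken up 0.06 e of charge at the transition state. At the sulfur terminus the path runs from -0.09 e on S2 at the reactant end of the path to 0.04 e on S2 at the transition state. For the frontier orbitals of the separate partners, the gap from the HOMO of partner A to the LUMO of partner B at B3LYP-D3(BJ)/def2-SVP, 4.2 eV, is smaller than the gap from the HOMO of partner B to the LUMO of partner A at B3LYP-D3(BJ)/def2-SVP, 5.0 eV.

The energies remain. The level is ωB97M-V/def2-TZVP//B3LYP-D3(BJ)/def2-SVP in the gas phase, the energies are given in electronic energy and a barrier is counted from the complex of the two partners, unless something else is named. Over the whole step the calculation places a -81.0 kcal/mol reaction energy at ωB97M-V/def2-TZVP//B3LYP-D3(BJ)/def2-SVP in the gas phase, in electronic energy, between the minima at the two ends of the path. The climb to the saddle point comes out as a barrier of 16.4 kcal/mol at ωB97M-V/def2-TZVP//B3LYP-D3(BJ)/def2-SVP in the gas phase, in electronic energy, above the complex of the two partners. The blind forecast of 13.0 kcal/mol for the barrier in electronic energy above the complex of the two partners at ωB97M-V/def2-TZVP//B3LYP-D3(BJ)/def2-SVP in the gas phase turned out 3.4 kcal/mol too low.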